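Two bonds have to be made in `[CH:6]#[N+:4][NH-:7].COB(OC)[CH:1]=[CH2:9]>>COB(OC)[C@H:1]1[CH:6]=[N:4][NH:7][CH2:9]1`, C6-C1 and N7-C9, and the drawing shows none broken outright. As drawn, from left to right, this step is a 1,3-dipolar cycloaddition of a nitrile imine to an alkene. The nitrile imine `[CH:6]#[N+:4][NH-:7]` is a chain of C6, N4 and N7. C6 carries one hydrogen and is joined to N4 by a triple bond. N4 bears the positive formal charge and is joined to N7 by a single bond. N7 carries one hydrogen and the negative formal charge. The two ends of the chain, C6 and N7, are the atoms that take up the new bonds, and each has hydrogen as its one substituent. The alkene `[CH2:9]=[CH:1]B(OC)OC` has a boron substituent. C1 carries one hydrogen and the boron atom, and that boron bears two methoxy groups. C9 is a methylene end with two hydrogens and nothing else on it. The labels give the pairing as drawn: C6 of the nitrile imine meets the boron-bearing C1, and N7 meets the methylene end C9. In the same step C6-N4 drops from a triple to a double bond, and C1-C9 drops to a single bond. N4-N7 is drawn as a single bond on both sides of the arrow. The product `COB(OC)[C@H:1]1[CH:6]=[N:4][NH:7][CH2:9]1` holds a new five-membered ring of C1, C6, N4, N7 and C9, with no formal charge left on N4 or N7. In that ring C1 is a stereocentre bearing hydrogen and the boron group, C6 keeps its hydrogen at a double bond to N4, and N7 keeps its hydrogen. Both barriers are electronic energies in the gas phase, counted from the complex of the two partners, on geometries from B3LYP-D3(BJ)/def2-SVP. Counted from the separated molecules this step's barrier at B3LYP-D3(BJ)/def2-SVP is 0.1 kcal/mol: the two first bind to a complex 8.7 kcal/mol below them, and it is from that complex that the climb to the saddle point starts; so the barriers here count from it. One caution: in a basis of this size each partner borrows the other's basis functions once the two are close, which lowers the complex and the transition state by a few kcal/mol against the separated molecules (basis-set superposition). From B3LYP-D3(BJ)/def2-SVP to ωB97M-V/def2-TZVP this step's barrier goes from 8.8 kcal/mol to 10.0 kcal/mol: by +1.2 kcal/mol. Over 285 steps of the class, computed alike, that change has a median of +1.8 kcal/mol; its middle eight tenths run from +0.5 kcal/mol to +3.1 kcal/mol: this step lies inside that span. Add the class's median to a barrier at B3LYP-D3(BJ)/def2-SVP: in eight of ten or more of these steps the sum lay within 1.3 kcal/mol of the barrier at ωB97M-V/def2-TZVP; on a next step of the class allow for as much. For this step the sum is 10.6 kcal/mol and the barrier at ωB97M-V/def2-TZVP 10.0 kcal/mol: 0.6 kcal/mol apart, within the allowance; without the median added the miss is 1.2 kcal/mol; this step is itself among the 285 steps counted.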